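Question: how high is the barrier for the ketene `O=[C:1]=[CH:2]Br` joining the aldehyde `CCOC[CH:5]=[O:8]` to give `CCOC[C@@H]1OC(=O)[C@H]1Br`, and what does that number depend on?

Bromine sits on C2, the terminal carbon of the ketene, and C2 is joined to the carbonyl carbon C1. On the aldehyde, C5 carries a hydrogen and the ethoxymethyl group and is doubly bonded to O8. C2-C5 forms and C1-O8 forms. C2-C1 drops to a single bond and C5-O8 drops to a single bond. The product holds a four-membered ring.

From these structures one would expect O8 to attack C1, with the crossed approach of the two molecules being awkward. The forecaster reasoned that bromine on C2 would make C1 a better electrophile and should trim the barrier somewhat. It judged that the ethoxymethyl group would help only mildly. For the overall change the forecaster reasoned that trading two pi bonds for two new sigma bonds should be favourable, and it thought that the four-membered ring would give back part of that gain.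

For all that follows, barriers are counted from the separated molecules; unless something else is named they are given in electronic energy, in the gas phase, at ωB97M-V/def2-TZVP//B3LYP-D3(BJ)/def2-SVP. The calculation finds an 18.3 kcal/mol barrier in electronic energy above the separated molecules at ωB97M-V/def2-TZVP//B3LYP-D3(BJ)/def2-SVP in the gas phase. On the height of the climb, the blind forecast of 29.0 kcal/mol for the barrier in electronic energy above the separated molecules at ωB97M-V/def2-TZVP//B3LYP-D3(BJ)/def2-SVP in the gas phase lies 10.7 kcal/mol over the calculated value. Between the two sides of the reaction stands a reaction energy in electronic energy between the separate, relaxed molecules of the two sides at ωB97M-V/def2-TZVP//B3LYP-D3(BJ)/def2-SVP in the gas phase that comes to -38.7 kcal/mol. The blind forecast of -28.0 kcal/mol for the reaction energy in electronic energy between the separate, relaxed molecules of the two sides at ωB97M-V/def2-TZVP//B3LYP-D3(BJ)/def2-SVP in the gas phase lies 10.7 kcal/mol over the calculated value.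

Now the kind of energy, for the same saddle point and the same separated molecules. Next in line stands a 20.4 kcal/mol barrier in electronic energy with zero-point energy above the separated molecules at ωB97M-V/def2-TZVP//B3LYP-D3(BJ)/def2-SVP in the gas phase. Enthalpy gives a 19.5 kcal/mol barrier in enthalpy above the separated molecules at ωB97M-V/def2-TZVP//B3LYP-D3(BJ)/def2-SVP in the gas phase. Free energy comes as a 33.5 kcal/mol barrier in free energy (harmonic, 1 atm) above the separated molecules at ωB97M-V/def2-TZVP//B3LYP-D3(BJ)/def2-SVP in the gas phase. Treating the low modes after Grimme gives a 34.2 kcal/mol barrier in free energy (low modes after Grimme, 1 atm) above the separated molecules at ωB97M-V/def2-TZVP//B3LYP-D3(BJ)/def2-SVP in the gas phase.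

The standard state of a free energy for dissolved molecules is the fixed reference concentration assigned to each species, taken as molar, in place of a gas pressure. On that molar footing the harmonic treatment has a 31.6 kcal/mol barrier in free energy (harmonic, 1 M) above the separated molecules at ωB97M-V/def2-TZVP//B3LYP-D3(BJ)/def2-SVP in the gas phase. The low-mode treatment on the same footing has a 32.3 kcal/mol barrier in free energy (low modes after Grimme, 1 M) above the separated molecules at ωB97M-V/def2-TZVP//B3LYP-D3(BJ)/def2-SVP in the gas phase.

The remaining question is where the count begins. Starting from the complex that the two molecules form, the calculation has a 22.3 kcal/mol barrier in electronic energy above the complex of the two partners at ωB97M-V/def2-TZVP//B3LYP-D3(BJ)/def2-SVP in the gas phase. From that complex, the low-mode free energy gives a 25.1 kcal/mol barrier in free energy (low modes after Grimme, 1 atm) above the complex of the two partners at ωB97M-V/def2-TZVP//B3LYP-D3(BJ)/def2-SVP in the gas phase. As for the distance between the two zeros, counted from the complex of the two partners the barrier in electronic energy at B3LYP-D3(BJ)/def2-SVP in the gas phase is 6.6 kcal/mol higher than counted from the separated molecules. Keep basis-set superposition in mind: with a double-zeta basis, partners that sit close use each other's basis functions, so the complex and the saddle point both come out a few kcal/mol too low relative to the separated molecules.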